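`CC(=O)Oc1ccc(-[c:5]2[n:9][s:2][c:3](=O)[o:6]2)o1`

Notes on the ring, starting from what sits where. C5 carries the furan ring, and an acetoxy group sits on the furan carbon at the other side of the furan oxygen. C5 is also bonded to N9 and O6. C3 sits between S2 and O6 and carries the carbonyl oxygen. N9 links C5 to S2. The molecule on the left holds two rings, both five-membered.

The step as drawn: `CC(=O)Oc1ccc(-[c:5]2[n:9][s:2][c:3](=O)[o:6]2)o1>>CC(=O)Oc1ccc([C:5]#[N+:9][S-:2])o1.O=[C:3]=[O:6]`. The step drawn here, read from left to right, is a loss of carbon dioxide from a 1,3,4-oxathiazol-2-one to a nitrile sulfide.

Two bonds break, C5-O6 and S2-C3. C3 and O6 leave with the carbonyl oxygen as carbon dioxide, and C5, N9 and S2 stay on the furan ring as the nitrile sulfide.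

From these structures one would expect a single transition state, with both ring bonds lengthening and no intermediate on the way. The forecaster expected the two bonds to move out of step, since it judged them very different in character. The forecaster judged S2-C3 to be the weakest bond in the ring. Stretching it should put electron density onto S2, where the nitrile sulfide would want its negative charge. The forecaster reasoned that the O6 lone pairs would delocalize toward the double bond between C5 and N9 and strengthen that part of the ring. S2-C3 should therefore lengthen first, and C5-O6 should follow once C5 had begun to develop its triple bond to N9. The forecaster pictured a central transition state. The forecaster reasoned that the barrier would have to pay for lost ring conjugation and for two bonds breaking in one step.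

Conventions for these notes: barriers are counted from the minimum at the reactant end of the path; unless something else is named they are given in electronic energy, in the gas phase, at B3LYP-D3(BJ)/def2-SVP. Also, charges are IAO charges and bond orders are Wiberg bond orders in the IAO basis.

Bonds to watch are C5-O6 and S2-C3: at 1% of the stretch of the path in which the bonds change the electronic energy at B3LYP-D3(BJ)/def2-SVP in the gas phase is 11.4 kcal/mol above the minimum at the reactant end of the path, with C5-O6 at 1.45 Å (bond order 0.95), S2-C3 at 1.84 Å (0.98).

Where does the transition state lie? The transition state comes at 45% of the stretch of the path in which the bonds change. As for its position in terms of bond order, the blind forecast that the transition state would be central holds: the two breaking bonds have made 59% of their change in bond order at the transition state, on average: by that measure (under 40% early, over 60% late) it is central; where it lies on the way, in per cent of the stretch, is another measure.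

Do C5-O6 and S2-C3 change together or one after the other? C5-O6 is half changed at 30% of the stretch of the path in which the bonds change, and S2-C3 is half changed at 50% of that stretch. At the transition state, C5-O6 is further along than S2-C3. On the sequence: the blind forecast that S2-C3 would change before C5-O6 along the path does not hold: along the path S2-C3 lags behind C5-O6. The forecast that the path would run in one stage holds: the path has a single stage.

How high is the climb? It comes to a barrier of 41.6 kcal/mol in electronic energy above the minimum at the reactant end of the path at ωB97M-V/def2-TZVP//B3LYP-D3(BJ)/def2-SVP in the gas phase. Beside it stands a barrier of 34.7 kcal/mol in electronic energy above the minimum at the reactant end of the path at B3LYP-D3(BJ)/def2-SVP in the gas phase. The blind forecast of 33.0 kcal/mol for the barrier in electronic energy above the minimum at the reactant end of the path at B3LYP-D3(BJ)/def2-SVP in the gas phase came out 1.7 kcal/mol too low, which counts as a hit.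

Then C5-O6 and S2-C3 once more: at 97% of the stretch of the path in which the bonds change the electronic energy at B3LYP-D3(BJ)/def2-SVP in the gas phase is 19.5 kcal/mol above the minimum at the reactant end of the path, with C5-O6 at 2.51 Å (bond order 0.02), S2-C3 at 2.65 Å (0.12). At 97% of that stretch the path is not yet at its end: the energy there lies 11.9 kcal/mol above the minimum at the product end of the path. The calculation gives a reaction energy of 7.6 kcal/mol in electronic energy between the minima at the two ends of the path at B3LYP-D3(BJ)/def2-SVP in the gas phase. B3LYP-D3(BJ)/def2-SVP puts this step's reaction energy too low: on the same geometries ωB97M-V/def2-TZVP gives +17.7 kcal/mol.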